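In `N#CC[C:8]#[CH:2].C[BH:5]C>>C[B:5](C)[C:8](CC#N)=[CH2:2]`, the bonds to make are C8-B5 and C2-H5, and the bond to break is B5-H5. The step drawn here, read from left to right, is a hydroboration of an alkyne by a free monomeric borane, boron and hydrogen adding to one side over four centres.

On the left stands a terminal alkyne. C2 is its end carbon and carries one hydrogen. C8 is the internal alkyne carbon and carries a methylene group, and that methylene carries the cyano group. The other molecule is dimethylborane: B5 bears two methyl groups and H5, three substituents in all. On the right there's one molecule, an alkene with boron on it. C8-C2, drawn triple on the left, is drawn double here. C8 bears B5, the methylene group and the double bond to C2. C2 is a methylene end with two hydrogens, the former H5 and the one it had on the left. B5 carries its two methyl groups and C8.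

By reaction energy is meant the difference between the separate, relaxed molecules of the two sides; all energies are electronic energies in the gas phase; only the level of the energy changes: the geometries are those of B3LYP-D3(BJ)/def2-SVP. From B3LYP/def2-SVP to B3LYP-D3(BJ)/def2-SVP this step's reaction energy goes from -50.9 kcal/mol to -56.9 kcal/mol: a shift of -6.0 kcal/mol. In this class, with 104 steps counted, the median shift is -5.3 kcal/mol and eight of ten fall between -8.0 kcal/mol and -4.2 kcal/mol; among those counted, this step lies inside that span. On a further step of the class, the class's rule gives its reaction energy at B3LYP-D3(BJ)/def2-SVP as the one at B3LYP/def2-SVP less 5.3 kcal/mol; the margin is 2.7 kcal/mol, that span's farthest reach from its median; it is the shift's spread that the margin measures: how near either level comes to the true value is another matter. Applied to this step, the rule turns -50.9 kcal/mol into -56.2 kcal/mol (less 5.3 kcal/mol); the calculation at B3LYP-D3(BJ)/def2-SVP has -56.9 kcal/mol; the difference, 0.7 kcal/mol, is inside the margin.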